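The structures alone take this discussion some way. In `C=C[C:5](C)([C-:8]=[NH2+:9])[O:7]C`, C5 carries a vinyl group, a methyl group and the methoxy oxygen O7, and its fourth neighbour is C8. That neighbour bears the formal negative charge and is joined by a double bond to N9, which bears the formal positive charge and two hydrogens. The product as drawn is `C=C/[C:5](C)=[C:8](/[O:7]C)[NH2:9]`. There the methoxy group stands on C8, next to the nitrogen N9, and C5 still carries its vinyl and methyl groups. C5 and C8 are drawn with a double bond between them, and N9 is an amino nitrogen.

Setting the two drawings side by side gives the list of changes. C8-O7 forms and C5-O7 breaks. C8-N9 drops to a single bond, and C8-C5 rises to a double bond. The methoxy group therefore passes from one carbon to its neighbour, and the charges drawn on C8 and N9 are gone on the product side. In the transition state of the calculation, C5, C8 and O7 form a ring of three atoms, and C8-N9 lies outside that ring. The drawings settle which bonds change; they leave open the height of the transition state and its place along the path.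

For the energies that come next, unless something else is named, an energy here is an electronic energy at B3LYP-D3(BJ)/def2-SVP in the gas phase, and a barrier is counted from the minimum at the reactant end of the path. The bond orders are of Wiberg's kind, in the IAO basis. The path runs in one stage.

The atom to watch along that path is O7, between C8 and C5. Its two bonds, C8-O7 and C5-O7, are the ones to read. In the calculation, at 3% of the stretch of the path in which the bonds change the electronic energy at B3LYP-D3(BJ)/def2-SVP in the gas phase is 12.8 kcal/mol above the minimum at the reactant end of the path, with C8-O7 at 2.20 Å (bond order 0.10), C5-O7 at 1.48 Å (0.88).

The saddle point comes next. Where does the transition state lie? The transition state lies at 54% of the stretch of the path in which the bonds change. How high does it stand? The saddle point presents a 41.3 kcal/mol barrier in electronic energy above the minimum at the reactant end of the path at B3LYP-D3(BJ)/def2-SVP in the gas phase. Right beside it stands a 48.9 kcal/mol barrier in electronic energy above the minimum at the reactant end of the path at ωB97M-V/def2-TZVP//B3LYP-D3(BJ)/def2-SVP in the gas phase. And how far have the bond changes come there? Judged by how far the bond changes have come at the transition state, 53% on average (under 40% early, over 60% late), the transition state is central; the per cent of the stretch says where it lies on the way, which is another measure.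

Beyond the saddle point the atom to look at is again O7, with the same two bonds, C8-O7 and C5-O7. On the computed path, at 97% of the stretch of the path in which the bonds change the electronic energy at B3LYP-D3(BJ)/def2-SVP in the gas phase is 10.7 kcal/mol above the minimum at the reactant end of the path, with C8-O7 at 1.52 Å (bond order 0.86), C5-O7 at 2.23 Å (0.02). At 97% of that stretch the path is not yet at its end: the energy there lies 53.8 kcal/mol above the minimum at the product end of the path. The step as a whole comes with a -43.1 kcal/mol reaction energy in electronic energy between the minima at the two ends of the path at B3LYP-D3(BJ)/def2-SVP in the gas phase.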